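`C[N:1]1[C:9](=[O:4])[C:10](=O)[CH:2]=[C:7]1c1ccc(C(=O)C(F)(F)F)cc1>>C/[N:1]=[C:7](\c1ccc(C(=O)C(F)(F)F)cc1)[CH:2]=[C:10]=O.[C-:9]#[O+:4]`

`C[N:1]1[C:9](=[O:4])[C:10](=[O:6])[CH:2]=[C:7]1c1ccc(-c2ccoc2)cc1>>C/[N:1]=[C:7](\c1ccc(-c2ccoc2)cc1)[CH:2]=[C:10]=[O:6].[C-:9]#[O+:4]`

Read from left to right, both reactions drawn here are of one class: each is a loss of carbon monoxide from a pyrrole-2,3-dione to an imidoylketene.

The single change between the two structures is the group on the benzene ring: the trifluoroacetyl member carries a trifluoroacetyl group there, the 3-furyl member a 3-furyl group. Everything else in the two reactants is the same. Each reactant holds a five-membered ring of one nitrogen and four carbons. In that ring, N1 bears a methyl group, C9 and C10 are adjacent carbonyl carbons, C2 carries a hydrogen, and C7, joined to C2 by a double bond, bears the benzene ring. C9 stands between N1 and C10, and O4 is its oxygen. In both reactions two bonds break, N1-C9 and C9-C10, and no new bond forms between atoms that were apart. C9 and O4 leave as carbon monoxide, with C9-O4 as its triple bond. The five-membered ring opens to a chain: N1-C7 rises to a double bond, C2-C7 drops to a single bond, and C10-C2 rises to a double bond, while C10 keeps its oxygen. The changed group stands on the benzene carbon opposite the one bonded to C7, so the whole benzene ring separates it from C7, and it sits neither on a reacting atom nor next to one. The products of each member are carbon monoxide and an imidoylketene, in which N1, still bearing its methyl group, is an imine nitrogen on C7, and C2 links C7 to the ketene carbon C10.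

Electronic energy and the gas phase apply to every barrier here; either member's barrier starts from the reactant at its lowest located minimum; each structure is the one optimised at B3LYP-D3(BJ)/def2-SVP, whatever the level of its energy; a gap is called only where it is larger than 1.0 kcal/mol. The trifluoroacetyl member comes to a barrier of 44.8 kcal/mol at B3LYP-D3(BJ)/def2-SVP, the 3-furyl member to one of 45.7 kcal/mol; the gap, 0.9 kcal/mol, is too close to call. At B3LYP-D3(BJ)/def2-TZVP, the trifluoroacetyl member has a barrier of 40.0 kcal/mol and the 3-furyl member one of 41.1 kcal/mol; the gap is 1.1 kcal/mol, and the lower barrier is the trifluoroacetyl member's. Between B3LYP-D3(BJ)/def2-SVP and B3LYP-D3(BJ)/def2-TZVP the two barriers move by -4.8 kcal/mol (the trifluoroacetyl member) and -4.6 kcal/mol (the 3-furyl member): the gap (the 3-furyl member's barrier less the trifluoroacetyl member's) goes from +0.9 kcal/mol to +1.1 kcal/mol and so moves by 0.2 kcal/mol. Among 202 counted pairs that 139 reactions of the class form, the sizes of the moves have these medians: 5.1 kcal/mol for a barrier, 0.3 kcal/mol for a gap; for eight of ten gaps the move is 0.5 kcal/mol or less; 139 of the pairs have a gap that is called at B3LYP-D3(BJ)/def2-SVP: at B3LYP-D3(BJ)/def2-TZVP the order is kept in 126 of these, turned round in none and too close to call in 13; this pair is among those counted. When a further pair of the class is taken up, take the gap at B3LYP-D3(BJ)/def2-SVP as the estimate of the gap at B3LYP-D3(BJ)/def2-TZVP, usually to within 0.5 kcal/mol; a single barrier is another matter: its median move, 5.1 kcal/mol, is at least twice the gap's, 0.3 kcal/mol; these numbers leave aside how near either level comes to the truth. With 0.2 kcal/mol, the move of this pair's gap lies within the allowance of 0.5 kcal/mol; the order of the two is too close to call at B3LYP-D3(BJ)/def2-SVP and called at B3LYP-D3(BJ)/def2-TZVP, with the trifluoroacetyl member the lower.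

How often such an estimate holds was counted on some computed cases of the class; for further cases it may hold less often.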